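Three bonds are on the table in `N#CC[N:7]=[C:3]=[N:1]CC#N.[O:10]=[CH:5][OH:9]>>N#CC[NH:7]/[C:3](=[N:1]/CC#N)[O:10][CH:5]=[O:9]`: N7-H9 forms, C3-O10 forms and O9-H9 breaks. As drawn, from left to right, this step is an addition of a carboxylic acid to a carbodiimide over a ring of six, giving the O-acylisourea. Partner A is `N#CC[N:7]=[C:3]=[N:1]CC#N`, which bears N1, C3 and N7, and partner B is `[O:10]=[CH:5][OH:9]`, which bears H9, C5, O9 and O10.

Look at what sits around those atoms. C3 stands between N1 and N7, with a double bond to each as drawn, and each of these nitrogens carries a methylene end bearing a cyano group. In the acid, H9 sits on O9, and O10 is the carbonyl oxygen on C5. Both acid oxygens are therefore put to work: one gives up its hydrogen and the other attaches to C3. In the product N7-C3 drops to a single bond, O10-C5 drops to a single bond and C5-O9 rises to a double bond, so the carbonyl of the acid ends up on the other oxygen.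

A chemist planning this wants plain answers. Does everything happen in one go, or is there a stop on the way? How does H9 get across from O9 to N7, and how close has O10 come to C3 by then? Who gives electrons to whom, what does it take to get both molecules into shape, and how high is the climb?

The path runs in one stage. The saddle point has lengths of 1.27 Å for N7-H9 and 1.96 Å for C3-O10 and 1.21 Å for O9-H9 at the transition state. The acid starts with an O9-H9 distance of 0.99 Å at the reactant end of the path. The product ends with an N7-H9 distance of 1.02 Å at the product end of the path and a C3-O10 distance of 1.40 Å. The saddle point also carries a single imaginary frequency of 1074i cm-1. Within that mode, N7-H9 makes up 48% of the stretching of the three forming and breaking bonds in the imaginary mode, O9-H9 makes up 50% of the stretching of the three forming and breaking bonds in the imaginary mode and C3-O10 makes up 2% of the stretching of the three forming and breaking bonds in the imaginary mode.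

For the bonding, by bond order is meant the Wiberg bond order in the IAO basis, by charge the IAO charge, at B3LYP-D3(BJ)/def2-SVP. How much of each bond has changed at the saddle point? N7-H9 has made 46% of its change in bond order at the transition state, and O9-H9 has made 46% of its change in bond order. At the transition state, N7-H9 and O9-H9 are about equally far along, and along the path N7-H9 and O9-H9 change together. For the new carbon-oxygen link, C3-O10 has made 33% of its change in bond order at the transition state. The three forming and breaking bonds have made 42% of their change in bond order on average. Where does that leave the saddle point between the two ends? The transition state is central, with a synchronicity of 0.89 at the transition state.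

Which molecule gives electrons? Partner A has given up 0.06 e of charge at the transition state, and partner B has taken up 0.06 e of charge at the transition state.

Now the height of the climb. Unless the sentence names something else, read every energy as electronic energy at ωB97M-V/def2-TZVP on geometries from B3LYP-D3(BJ)/def2-SVP in the gas phase and every barrier as measured from the separated molecules. The calculation gives a 9.8 kcal/mol barrier above the separated molecules, in electronic energy at ωB97M-V/def2-TZVP//B3LYP-D3(BJ)/def2-SVP in the gas phase. What does it take to bend the two molecules into shape, and what comes back once they touch? The 21.5 kcal/mol of electronic energy to distort partner A, the 23.6 kcal/mol of electronic energy to distort partner B and the electronic interaction energy of -42.2 kcal/mol between them add up to the barrier of 2.9 kcal/mol in electronic energy above the separated molecules at B3LYP-D3(BJ)/def2-SVP in the gas phase.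

Where does the step end? Past the saddle point comes a reaction energy that comes to -21.0 kcal/mol between the separate, relaxed molecules of the two sides, in electronic energy at ωB97M-V/def2-TZVP//B3LYP-D3(BJ)/def2-SVP in the gas phase.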